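What is the barrier of this step, `C[C:7](C)=[C:9]=O.C[C:5]#[C:1]Br>>C[C:7]1(C)[C:9](=O)[C:5](C)=[C:1]1Br`, and which number should I quote?

Start with the bonds. Two new bonds have to be made, C7-C1 and C9-C5, and no bond breaks outright. C7-C9 drops to a single bond, and C5-C1 goes from triple to double as drawn. The bromine stays on C1, two methyl groups stay on C7, and the remaining methyl group stays on C5. The product `CC1=C(Br)C(C)(C)C1=O` carries a ring of four carbons.

The step drawn here, read from left to right, is a [2+2] cycloaddition of a ketene with an alkyne to a cyclobutenone.

What stands open? How high does the saddle point between these structures lie? In which kind of energy is that height given? And from which starting point is it counted?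

Let us fix one convention for the answer. Energies are given in electronic energy at ωB97M-V/def2-TZVP//B3LYP-D3(BJ)/def2-SVP in the gas phase, unless something else is named, and a barrier is counted from the separated molecules. On that convention the calculation gives the step a barrier in electronic energy above the separated molecules at ωB97M-V/def2-TZVP//B3LYP-D3(BJ)/def2-SVP in the gas phase that comes to 27.7 kcal/mol.

Now walk through the kinds of energy, one at a time. The next kind in line brings a barrier in electronic energy with zero-point energy above the separated molecules at ωB97M-V/def2-TZVP//B3LYP-D3(BJ)/def2-SVP in the gas phase that comes to 28.0 kcal/mol. The enthalpy of activation is the enthalpy of the saddle point minus that of the starting point, the heat taken up in reaching it at constant pressure. Here the computed step has a barrier in enthalpy above the separated molecules at ωB97M-V/def2-TZVP//B3LYP-D3(BJ)/def2-SVP in the gas phase that comes to 27.5 kcal/mol. Free energy is the next stop, and there the saddle point carries a barrier in free energy (harmonic, 1 atm) above the separated molecules at ωB97M-V/def2-TZVP//B3LYP-D3(BJ)/def2-SVP in the gas phase that comes to 39.0 kcal/mol. One choice inside free energy concerns the low vibrational modes, and that treatment brings a barrier in free energy (low modes after Grimme, 1 atm) above the separated molecules at ωB97M-V/def2-TZVP//B3LYP-D3(BJ)/def2-SVP in the gas phase that comes to 39.7 kcal/mol. Another concerns the standard state, where the two treatments bring a barrier in free energy (harmonic, 1 M) above the separated molecules at ωB97M-V/def2-TZVP//B3LYP-D3(BJ)/def2-SVP in the gas phase that comes to 37.1 kcal/mol and a barrier in free energy (low modes after Grimme, 1 M) above the separated molecules at ωB97M-V/def2-TZVP//B3LYP-D3(BJ)/def2-SVP in the gas phase that comes to 37.8 kcal/mol. Each of these describes one and the same saddle point.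

There is a second question: where does the count begin? Counted from the complex of the two partners the barrier in electronic energy at B3LYP-D3(BJ)/def2-SVP in the gas phase is 5.4 kcal/mol higher than counted from the separated molecules. One caution: in a basis of this size each partner borrows the other's basis functions once the two are close, which lowers the complex and the transition state by a few kcal/mol against the separated molecules (basis-set superposition). From the complex the step has a barrier in electronic energy above the complex of the two partners at ωB97M-V/def2-TZVP//B3LYP-D3(BJ)/def2-SVP in the gas phase that comes to 31.3 kcal/mol. The free-energy count from that zero brings a barrier in free energy (harmonic, 1 atm) above the complex of the two partners at ωB97M-V/def2-TZVP//B3LYP-D3(BJ)/def2-SVP in the gas phase that comes to 34.1 kcal/mol.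

Where does the step lead? The path shows a reaction energy in electronic energy between the minima at the two ends of the path at B3LYP-D3(BJ)/def2-SVP in the gas phase that comes to -48.7 kcal/mol. It also shows a reaction energy in electronic energy between the minima at the two ends of the path at ωB97M-V/def2-TZVP//B3LYP-D3(BJ)/def2-SVP in the gas phase that comes to -49.0 kcal/mol.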